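`CC[C@H:8]1[CH2:1][C:9](OC)=[N:6]1`

Ring atoms first, for later me. The ring has four atoms: C8, C1, C9 and N6. C8 carries an ethyl group and one hydrogen, and it is the stereocentre of the molecule. C1 is a plain methylene with two hydrogens and sits between C8 and C9. C9 carries a methoxy group and has its double bond to N6. N6 bears no substituent and is joined by a single bond to C8.

The reaction as drawn: `CC[C@H:8]1[CH2:1][C:9](OC)=[N:6]1>>CC/[CH:8]=[N:6]/[C:9](OC)=[CH2:1]`.

Now read across the arrow. The reactant has a ring and the product is an open chain, running C1, C9, N6, C8. Both structures hold the same atoms, so this is an isomerisation. Hydrogen bookkeeping is easy: C1 keeps two and C8 keeps one, so no hydrogen moves. The ethyl group stays on C8 and the methoxy group stays on C9.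

Which bonds change? C1-C8 breaks, and it is the only bond lost. Every pair of atoms joined in the product is already joined in the reactant, so no new connection appears anywhere. What remains is a shuffling of double bonds. C1-C9 rises to a double bond. N6-C8 rises to a double bond. C9-N6 drops to a single bond. The product therefore has two double bonds, one on each side of the single bond between C9 and N6, with C1 as a terminal methylene and C8 as a carbon bearing ethyl and hydrogen. The product as drawn has no stereocentre at C8.

So one ring bond goes and the double bonds rearrange around the chain. How high is the saddle point on the way there?

Energies are electronic, at B3LYP-D3(BJ)/def2-SVP; the barrier is counted from the minimum at the reactant end of the path; each number in a solvent rests on single points at the gas-phase geometries and is set against the gas phase; 0.5 kcal/mol or less counts as about the same. The calculation gives this ring opening a barrier of 34.2 kcal/mol in the gas phase. In acetonitrile the conductor-like model raises the barrier by 0.4 kcal/mol and SMD raises it by 1.1 kcal/mol: the first counts as about the same as in the gas phase. In toluene the conductor-like model raises the barrier by 0.2 kcal/mol and SMD raises it by 0.8 kcal/mol: the first counts as about the same as in the gas phase. Acetonitrile and toluene leave the barrier about where the other does, 0.2 kcal/mol apart, both in the conductor-like model. The charges are IAO charges. The labelled atoms are C1, C8, C9 and N6, all the ring atoms of the reactant as drawn, and at them C1-C8 breaks, C1-C9 and N6-C8 rise to double bonds, and C9-N6 drops to a single bond. The labelled atoms bear 0.13 e more charge, whatever its sign, at the transition state than at the reactant end of the path. Take 100 steps computed alike whose labelled atoms bear over 0.10 e more charge, signs aside, at the transition state: acetonitrile in the conductor-like model lowers the barrier in 64 of them, leaves it about the same in 20 and raises it in 16; this step is among the 20 with about the same barrier; in SMD acetonitrile raises this step's barrier.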